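In the labelled reaction `Cc1ccc(/[C:7](=[N:9]\C)[O:2][C:1](C)=O)cc1>>Cc1ccc([C:7]([N:9](C)[C:1](C)=O)=[O:2])cc1`, C7 carries a para-methylphenyl ring, a six-membered carbon ring with a methyl group opposite the point of attachment. C7 has two further neighbours in the reactant: N9 through a double bond and O2 through a single bond. N9 bears a methyl group beside its bond to C7. O2 links C7 to C1, and C1 is the carbonyl carbon of an acetyl group, with a methyl group and a doubly bonded, unlabelled oxygen of its own. Along the chain C1, O2, C7, N9 the two ends are three bonds apart. Reactant and product are both neutral, show no formal charges and contain the same atoms, so the step is an isomerisation. In the product the acetyl group stands on N9, which has three neighbours: C7, its methyl group and C1. O2 has C7 as its one neighbour and is a carbonyl oxygen. The product is an imide, with two carbonyl groups on one nitrogen, where the reactant has one carbonyl group and one carbon-nitrogen double bond. The para-methylphenyl ring, the methyl group on nitrogen and the acetyl carbonyl with its methyl group appear on both sides as drawn. Reading the two drawings against each other, N9-C1 forms, O2-C1 breaks, C7-O2 rises to a double bond and C7-N9 drops to a single bond. The acetyl group thus travels from oxygen to nitrogen, and all four changes belong to one reaction step. How high is the barrier for this transfer of the acetyl group? Energies are electronic, at B3LYP-D3(BJ)/def2-SVP; the barrier is counted from the minimum at the reactant end of the path; each number in a solvent rests on single points at the gas-phase geometries and is set against the gas phase; 0.5 kcal/mol or less counts as about the same. For this step the calculation gives a barrier of 15.8 kcal/mol in the gas phase. Acetonitrile lowers the barrier by 0.9 kcal/mol in the conductor-like model and lowers it by 1.2 kcal/mol in SMD. Toluene lowers the barrier by 0.4 kcal/mol in the conductor-like model and lowers it by 1.1 kcal/mol in SMD: the first counts as about the same as in the gas phase. Acetonitrile and toluene leave the barrier about where the other does, 0.5 kcal/mol apart, both in the conductor-like model. By charge is meant the IAO charge. The labelled atoms are, as drawn, the acetyl carbon C1, the bridging oxygen O2, the ring-bearing carbon C7 and the nitrogen N9, and at them N9-C1 forms, O2-C1 breaks, C7-O2 rises to a double bond and C7-N9 drops to a single bond. At the transition state the labelled atoms bear about as much charge, signs aside, as at the reactant end of the path. In every 100 steps computed alike whose labelled atoms bear about as much charge, signs aside, at the transition state, acetonitrile in the conductor-like model lowers the barrier in 46, raises it in 18 and leaves it about the same in 36: this step belongs to the 46 with the lower barrier; in SMD acetonitrile lowers this step's barrier.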